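What happens in this step, and how high is its barrier: `c12ccccc2ccc(S(N2CCN(Cc3[c:5]([O-:2])c4ncccc4cc3)CC2)(=O)=O)c1.c1c(ccc(F)c1)[CH2:1][Br:7]>>c12cccnc1[c:5]([O:2][CH2:1]c1ccc(F)cc1)c(cc2)CN1CCN(CC1)S(=O)(c1ccc2c(c1)cccc2)=O.[Br-:7]`?

Start with the bonds. O2-C1 forms and C1-Br7 breaks, and those are the two bonds drawn as made or lost. What happens here is an SN2 attack on an alkyl halide by an aryloxide.

Now look at what stands on the reacting atoms. In the substrate, O2 bears the formal negative charge and is bonded to C5, a carbon of the fused ring system that also holds the ring nitrogen. One ring neighbour of C5 carries a methylene group, and that methylene links the ring system to a piperazine nitrogen. The other piperazine nitrogen bears a sulfonyl group with a naphthalene ring on it. C1, in the fluorobenzyl bromide, is a methylene carbon as well. It bears Br7 and a benzene ring, with the fluorine para to that methylene.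

Several things cannot be read off these drawings. How far apart are O2 and C1 at the saddle point, and how long is C1-Br7 there? How far has each bond changed? Which partner gives electrons? How large is the barrier?

Take the distances. The optimised structure has O2-C1 of length 2.06 Å and C1-Br7 at 2.45 Å in the transition structure. For comparison, the computed structures have C1-Br7 measuring 1.97 Å at the path's start and an O2-C1 distance of 1.44 Å at the product end.

What angle do the three reacting atoms make at C1? The saddle point geometry has O2-C1-Br7 at 169° in the transition state.

Next, the bonding in that same structure. Here, charges and Wiberg bond orders are from GFN2-xTB. The computed values are a bond order of 0.30 for O2-C1 in the transition state and a bond order of 0.49 for C1-Br7.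

Which bond order does C5-O2 carry, a bond drawn single on both sides? The computation finds a bond order of 1.37 for C5-O2.

Which partner supplies the electrons? The substrate has given up charge at the saddle point, and the fluorobenzyl bromide has taken up charge at the saddle point.

That leaves the height of the step. For this question, gas-phase electronic energy is meant, measured from the partners' complex, save where noted. Behind the energies and geometries stands the neural network potential OrbMol v2. The computation returns a 15.5 kcal/mol barrier. One starting conformer stands behind the barrier. The potential mimics ωB97M-V in def2-TZVPD.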